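`C[C:7]1=[C:2](Br)[CH2:8][C:4](=[O:1])[CH2:3]1>>C[C:7]([C:2](Br)=[CH2:8])=[CH2:3].[C-:4]#[O+:1]`

`C[C:7]1=[C:2](C2CCCC2)[CH2:8][C:4](=[O:1])[CH2:3]1>>C[C:7]([C:2](C1CCCC1)=[CH2:8])=[CH2:3].[C-:4]#[O+:1]`

Each of the two reactions drawn here, read from left to right, is a cheletropic loss of carbon monoxide from a cyclic ketone to a diene.

The ring skeleton, the ketone and the methyl group are the same in the bromo member and the cyclopentyl member. Each reactant is a five-membered cyclic ketone with one carbon-carbon double bond in the ring. The ring runs from C4, which carries the carbonyl oxygen O1, to the methylene carbon C8, then to the alkene carbons C2 and C7, and then to the methylene carbon C3, which is bonded to C4. The methyl group stands on C7. In both members C8-C4 and C3-C4 break, C4 leaves the ring with O1, and no bond forms. C8-C2 rises to a double bond, C7-C3 rises to a double bond, and C2-C7 drops to a single bond. C4-O1, a double bond in the ketone, is drawn as a triple bond in carbon monoxide. The one group that is changed stands on C2: a bromine atom in the bromo member, a cyclopentyl group in the cyclopentyl member. C2 is at neither end of a breaking bond; it is bonded to C8, an atom that loses its bond to C4. Each member gives carbon monoxide and an open-chain diene with methylene ends C3 and C8, the methyl group on C7 and the changed group on C2.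

The barriers are told in electronic energy, in the gas phase; at 1.0 kcal/mol or less a gap counts as too close to call; the energies at both levels rest on the geometries optimised at B3LYP-D3(BJ)/def2-SVP; both members' barriers are counted from the reactant at its lowest located minimum. At B3LYP/def2-SVP the barrier is 57.4 kcal/mol for the bromo member and 58.5 kcal/mol for the cyclopentyl member; the gap is 1.1 kcal/mol, and the lower barrier is the bromo member's. The barriers at B3LYP-D3(BJ)/def2-SVP are 56.1 kcal/mol for the bromo member and 56.4 kcal/mol for the cyclopentyl member; at 0.3 kcal/mol apart the two are too close to call. The change from B3LYP/def2-SVP to B3LYP-D3(BJ)/def2-SVP moves the bromo member's barrier by -1.3 kcal/mol and the cyclopentyl member's by -2.1 kcal/mol: the gap (the cyclopentyl member's barrier less the bromo member's) goes from +1.1 kcal/mol to +0.3 kcal/mol and so moves by 0.8 kcal/mol. With 320 pairs of 264 reactions of this class counted, 1.0 kcal/mol is the median size of a barrier's move and 0.3 kcal/mol that of a gap's; eight of ten gaps move by 0.6 kcal/mol or less; 129 of the pairs have a gap that is called at B3LYP/def2-SVP: at B3LYP-D3(BJ)/def2-SVP the order is kept in 110 of these, turned round in none and too close to call in 19; this pair is among those counted. When a further pair of the class is taken up, take the gap at B3LYP/def2-SVP as the estimate of the gap at B3LYP-D3(BJ)/def2-SVP, usually to within 0.6 kcal/mol; a barrier by itself moves by 1.0 kcal/mol in the median, at least twice as far as a gap (0.3 kcal/mol); these numbers are on the change of level alone, not on how true either level is. Here the gap moves by 0.8 kcal/mol and so lies beyond the 0.6 kcal/mol that eight of ten keep; and the order that is called at B3LYP/def2-SVP cannot be called at B3LYP-D3(BJ)/def2-SVP.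

How often such an estimate holds was counted on some computed cases of the class; for further cases it may hold less often.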